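On seeing `[H]/N=[CH:1]\[C@H:8](C)[C@H:9](C)[OH:6]`, the forecaster pictured a closed loop of C1, C8, C9 and O6 in which no hydrogen moves. The products are `C/[CH:9]=[CH:8]\C` and `[H]/N=[CH:1]\[OH:6]`. The drawn structures fix the bookkeeping: C1-O6 forms, C8-C1 breaks, C9-O6 breaks, and C9-C8 rises to a double bond.

What would such a loop cost? The forecaster reasoned that a four-centre fragmentation of a saturated skeleton should be electronically disfavoured. It thought that the only relief would come from the imine carbon accepting an oxygen lone pair and from the oxygen lone pairs steadying C9 as its bond to oxygen stretches. The methyl groups on C8 and C9 were expected to help only slightly. The forecaster concluded that the barrier should be very high.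

Where would the saddle point lie? The forecaster argued that two sigma bonds would be given up for one sigma bond and one pi bond, so that the transition state should be late. At such a point the new bond to oxygen was expected to look like a stretched single bond. The bond between C8 and C1 was expected to be well extended.

What has to be known before anything else is whether the calculation finds one saddle point with the motion described. The reacting atoms form a ring of four atoms there, and the optimised structure has a single imaginary frequency of 696i cm-1. As for the course of the path, the path has a single stage.

How long is the new bond at that point? The saddle point shows C1-O6 measuring 1.59 Å at the transition state, to be set beside C1-O6 measuring 1.35 Å at the product end of the path. On this distance, the blind forecast of 1.78 Å for C1-O6 at the transition state was 0.19 Å too long.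

And the carbon-carbon bond that has to go? It starts as C8-C1 measuring 1.51 Å at the reactant end of the path, and the calculation puts C8-C1 measuring 1.75 Å at the transition state. The forecast of 2.15 Å for C8-C1 was 0.40 Å too long. The remaining bond of the loop goes from C9-O6 measuring 1.42 Å at the reactant end of the path to C9-O6 measuring 1.99 Å at the transition state.

Lengths alone do not say how much bonding is left. A definition is needed here: by bond order is meant the Wiberg bond order in the IAO basis, by charge the IAO charge, at B3LYP-D3(BJ)/def2-SVP. With that settled, C1-O6 stands at 60% of its change in bond order at the transition state, and C8-C1 stands at 34% of its change in bond order. For the bond from C9 to oxygen, C9-O6 stands at 64% of its change in bond order. The link between the two methyl-bearing carbons appears as C9-C8 with a bond order of 1.20. Over the loop as a whole, the three forming and breaking bonds have made 53% of their change in bond order on average. Concerning the place of the saddle point on the path: the blind forecast that the transition state would be late does not hold: the saddle point is central.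

How high, then, is the climb? The convention comes in at this point: what follows is electronic energy at ωB97M-V/def2-TZVP on geometries from B3LYP-D3(BJ)/def2-SVP in the gas phase wherever nothing else is named, with each barrier counted from the minimum at the reactant end of the path. How does the choice of functional bear on the answer? Two other functionals give a barrier of 72.0 kcal/mol in electronic energy above the minimum at the reactant end of the path at B3LYP-D3(BJ)/def2-SVP in the gas phase and a barrier of 78.5 kcal/mol in electronic energy above the minimum at the reactant end of the path at M06-2X/def2-TZVP//B3LYP-D3(BJ)/def2-SVP in the gas phase. The value to be judged is a barrier of 76.8 kcal/mol in electronic energy above the minimum at the reactant end of the path at ωB97M-V/def2-TZVP//B3LYP-D3(BJ)/def2-SVP in the gas phase. Against that figure, the blind forecast of 58.0 kcal/mol for the barrier in electronic energy above the minimum at the reactant end of the path at ωB97M-V/def2-TZVP//B3LYP-D3(BJ)/def2-SVP in the gas phase was 18.8 kcal/mol too low.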